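`C[n:8]1[n:2][n:3][c:6](CC(F)F)[n:9]1`

C6-N3 and N8-N2 to break, C6-N9 and N2-N3 to build up: those are the bonds to settle in `C[n:8]1[n:2][n:3][c:6](CC(F)F)[n:9]1>>C[N-:8][N+:9]#[C:6]CC(F)F.[N:2]#[N:3]`. The step drawn here, read from left to right, is a loss of dinitrogen from a 2,5-disubstituted tetrazole to a nitrile imine.

The reactant, `C[n:8]1[n:2][n:3][c:6](CC(F)F)[n:9]1`, is a five-membered ring of four nitrogens and one carbon. Going round it from the nitrogen that bears the methyl group, the atoms run N8, N2, N3, C6, N9 and back to N8. N8 is the one ring nitrogen with a substituent. N2, N3 and N9 carry nothing beyond their ring neighbours. C6 is the only ring carbon, and it carries a two-carbon side chain: a methylene group attached to the ring, then a carbon with two fluorine atoms and one hydrogen. Neither the side chain nor the methyl group has a bond on the list of changes, and both stay on the atoms that hold them.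

The place to look is where the ring gets cut. The two cuts fall on either side of the N2 and N3 pair: C6-N3 breaks and N8-N2 breaks. That takes N2 and N3 out of the ring as one molecule, `[N:2]#[N:3]`, with N2-N3 drawn as a triple bond. The remainder is an open chain, `C[N-:8][N+:9]#[C:6]CC(F)F`: C6-N9 is drawn as a triple bond, N9 bears a positive charge, and N8 bears a negative charge along with its methyl group.

On geometries from B3LYP-D3(BJ)/def2-SVP throughout: electronic energies in the gas phase, with barriers from the reactant at its lowest located minimum. From M06-2X/def2-TZVP to ωB97M-V/def2-TZVP this step's barrier goes from 52.2 kcal/mol to 52.8 kcal/mol: by +0.6 kcal/mol. Of its class 171 steps are computed alike: for them that move has a median of +1.3 kcal/mol, and eight of ten lie between +0.7 kcal/mol and +1.8 kcal/mol: this step lies under the lower end of that span. For a next step of this class computed alike: add the class's median to the barrier at M06-2X/def2-TZVP and allow for 0.6 kcal/mol: in eight of ten or more of these steps the sum lay that near the barrier at ωB97M-V/def2-TZVP. For this step the sum is 53.5 kcal/mol and the barrier at ωB97M-V/def2-TZVP 52.8 kcal/mol: 0.7 kcal/mol apart, outside the allowance; with nothing added the two barriers lie 0.6 kcal/mol apart; this step is itself among the 171 steps counted.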